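`Cl[c:7]1o[cH:4][cH:9][cH:5]1.COC(=O)[C:2](Cl)=[CH2:1]`

The bonds change within a ring of six atoms at the saddle point: C7, C5, C9 and C4 of the chlorofuran `Cl[c:7]1[cH:5][cH:9][cH:4]o1`, and C1 and C2 of the chloroacrylate `[CH2:1]=[C:2](Cl)C(=O)OC`. Two bonds form, C7-C2 and C4-C1, and the approach is endo. Within the ring, C7-C5 drops to a single bond, C9-C4 drops to a single bond, C2-C1 drops to a single bond, and C5-C9 rises to a double bond. The result is the oxygen-bridged bicycle `COC(=O)[C@@:2]1(Cl)[CH2:1][C@H:4]2[CH:9]=[CH:5][C@:7]1(Cl)O2`, in which C7 and C2 each carry a chlorine atom and C2 also bears the ester group. One saddle point, then; but how high is its barrier, in which kind of energy, and counted from where?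

A convention has to be fixed at the outset: the level is ωB97M-V/def2-TZVP//B3LYP-D3(BJ)/def2-SVP in the gas phase and the energies are given in electronic energy, unless something else is named; a barrier is counted from the separated molecules. In these terms the cycloaddition has a 17.9 kcal/mol barrier in electronic energy above the separated molecules at ωB97M-V/def2-TZVP//B3LYP-D3(BJ)/def2-SVP in the gas phase.

What does each thermal term do to this value? With the vibrational ground state included, the calculation gives a 19.1 kcal/mol barrier in electronic energy with zero-point energy above the separated molecules at ωB97M-V/def2-TZVP//B3LYP-D3(BJ)/def2-SVP in the gas phase. The next kind is the enthalpy, and here the saddle point stands at an 18.6 kcal/mol barrier in enthalpy above the separated molecules at ωB97M-V/def2-TZVP//B3LYP-D3(BJ)/def2-SVP in the gas phase. The free energy is a different matter: going from electronic energy to free energy (harmonic, 1 atm) at B3LYP-D3(BJ)/def2-SVP in the gas phase raises the barrier, counted from the separated molecules, by 14.6 kcal/mol. The corresponding value for the step is a 32.5 kcal/mol barrier in free energy (harmonic, 1 atm) above the separated molecules at ωB97M-V/def2-TZVP//B3LYP-D3(BJ)/def2-SVP in the gas phase. How are the soft vibrations handled? With the alternative treatment the computed result is a 33.1 kcal/mol barrier in free energy (low modes after Grimme, 1 atm) above the separated molecules at ωB97M-V/def2-TZVP//B3LYP-D3(BJ)/def2-SVP in the gas phase. The standard state of a free energy for dissolved species is a fixed reference concentration for every solute, in place of the reference pressure used for a gas. After that change of reference the same treatment yields a 31.2 kcal/mol barrier in free energy (low modes after Grimme, 1 M) above the separated molecules at ωB97M-V/def2-TZVP//B3LYP-D3(BJ)/def2-SVP in the gas phase.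

There remains the question of the starting point. From where else can the count begin? With the other zero, the optimised structures give a 23.0 kcal/mol barrier in electronic energy above the complex of the two partners at ωB97M-V/def2-TZVP//B3LYP-D3(BJ)/def2-SVP in the gas phase. For the same zero the treatment used before leads to a 24.9 kcal/mol barrier in free energy (low modes after Grimme, 1 M) above the complex of the two partners at ωB97M-V/def2-TZVP//B3LYP-D3(BJ)/def2-SVP in the gas phase. How far apart do the two zeros lie? As the calculation has it, counted from the complex of the two partners the barrier in electronic energy at B3LYP-D3(BJ)/def2-SVP in the gas phase is 7.8 kcal/mol higher than counted from the separated molecules. Keep basis-set superposition in mind: with a double-zeta basis, partners that sit close use each other's basis functions, so the complex and the saddle point both come out a few kcal/mol too low relative to the separated molecules.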